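Which bonds change in the step drawn here, and how far is its barrier corrected? In `C[C:2](/[CH:8]=[N:5]/c1ccc(Cl)cc1)=[N+:9]=[N-:4]>>C[c:2]1[cH:8][n:5](-c2ccc(Cl)cc2)[n:4][n:9]1`, C2 carries a methyl group and the diazo group, whose central nitrogen N9 has the formal positive charge and whose terminal nitrogen N4 has the formal negative charge. C8, next to C2, bears one hydrogen and is double-bonded to N5, and N5 carries the para-chlorophenyl group. The step drawn here, read from left to right, is a ring closure of an alpha-diazoimine to a 1,2,3-triazole. The reactant is an open chain that runs N4, N9, C2, C8, N5, with the charged terminal nitrogen at one end and the imine nitrogen at the other. The two ends join: N5-N4 forms and closes the ring. N5-C8 and C2-N9 drop to single bonds, and C8-C2 rises to a double bond. The product is a neutral five-membered ring made of C2, C8, N5, N4 and N9, in which N5 now bears C8, N4 and the para-chlorophenyl group, and N4 bears N5 and N9.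

B3LYP-D3(BJ)/def2-SVP, gas phase, for energies, geometries and harmonic frequencies alike; in this class one molecule passes through the saddle point, and both barriers count from the minimum at the reactant end of the path. The zero-point energy is the vibrational energy left at absolute zero; the saddle point's share less the starting point's is added to the electronic barrier. This step's barrier goes from 6.7 kcal/mol in electronic energy to 6.5 kcal/mol with zero-point energy: by -0.2 kcal/mol. Over 38 counted steps of the class: a median correction of -0.2 kcal/mol, -0.3 kcal/mol to -0.1 kcal/mol for four in five; this step's correction lies inside that range. A margin of 0.1 kcal/mol around the electronic barrier less 0.2 kcal/mol took in at least four in five of these steps: keep it for a further step. Applied here the rule yields 6.5 kcal/mol, the calculation 6.5 kcal/mol; that leaves 0.0 kcal/mol, which is inside the margin.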